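Let us start with what stands on the board. Here is the azomethine ylide `CC(=O)/[CH:7]=[N+:8](\C)[CH2-:9]`: C7 carries the acetyl group and one hydrogen, N8 carries a methyl group, and C9 is a bare methylene with the formal negative charge. Across from it we draw the alkene `C[C:6](C)=[CH2:2]`: C6 carries two methyl groups and C2 is a bare methylene. Each molecule has one substituted end and one bare end, and we can bring the two together in two ways.

We write one way as `CC(=O)/[CH:7]=[N+:8](\C)[CH2-:9].C[C:6](C)=[CH2:2]>>CC(=O)[C@H:7]1[N:8](C)[CH2:9][C:6](C)(C)[CH2:2]1`, the path named substituted carbon at unsubstituted carbon. Along this path C7-C2 forms and C9-C6 forms, and C2-C6 and C7-N8 drop to single bonds. Its product is `CC(=O)[C@@H]1CC(C)(C)CN1C`. We write the other way as `CC(=O)/[CH:7]=[N+:8](\C)[CH2-:9].C[C:6](C)=[CH2:2]>>CC(=O)[C@H:7]1[N:8](C)[CH2:9][CH2:2][C:6]1(C)C`, the path named substituted carbon at substituted carbon. Along this path C7-C6 forms and C9-C2 forms, and C6-C2 and C7-N8 drop to single bonds. Its product is `CC(=O)[C@H:7]1[N:8](C)[CH2:9][CH2:2][C:6]1(C)C`. Each product is a five-membered ring with one nitrogen in it. C6 ends up bonded to C9 on one path and to C7 on the other.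

Before any calculation, what would the structures alone lead us to think? The forecaster reasoned that the acetyl group would pull electron density away from C7. It reasoned that the empty orbital of the azomethine ylide would be concentrated on C7, which is probably mistaken, as the acetyl group should leave that orbital larger on C9. The forecaster thought that the filled pi orbital of the alkene would have its largest coefficient on C2. Having put the empty orbital on C7, the forecaster judged that the best overlap would join C7 to C2 and C9 to C6. The forecaster argued that the other path would set the acetyl group on C7 right against the two methyl groups on C6. It thought that the path joining C7 to C2 would leave each new bond with a bare carbon at one end. The forecaster expected that the substituted carbon at unsubstituted carbon path would have the lower barrier.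

A word on the energies before they appear: unless the sentence names something else, read every energy as electronic energy at ωB97M-V/def2-TZVP on geometries from B3LYP-D3(BJ)/def2-SVP in the gas phase and every barrier as measured from the separated molecules. The blind forecast that the substituted carbon at unsubstituted carbon path would have the lower barrier does not hold: the barrier in electronic energy above the separated molecules at ωB97M-V/def2-TZVP//B3LYP-D3(BJ)/def2-SVP in the gas phase on the substituted carbon at unsubstituted carbon path, 7.4 kcal/mol, and that on the substituted carbon at substituted carbon path, 6.6 kcal/mol, are about the same.

Now we follow each path to its transition state, with one convention on the board: by bond order is meant the Wiberg bond order in the IAO basis, by charge the IAO charge, at B3LYP-D3(BJ)/def2-SVP. Take C7-C2 and C9-C6 on the one path: the two forming bonds have made 31% of their change in bond order on average at the transition state of the substituted carbon at unsubstituted carbon path. Take C7-C6 and C9-C2 on the other: the two forming bonds have made 31% of their change in bond order on average at the transition state of the substituted carbon at substituted carbon path. The transition state is early in both paths.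

Back to the two barriers: the barrier in electronic energy above the separated molecules at ωB97M-V/def2-TZVP//B3LYP-D3(BJ)/def2-SVP in the gas phase of the substituted carbon at substituted carbon path and that of the substituted carbon at unsubstituted carbon path lie 0.8 kcal/mol apart, which counts as about the same. Where does that leave our fork? The substituted carbon at substituted carbon path and the substituted carbon at unsubstituted carbon path lie too close to name a winner.

What sets the two transition states apart? We take one question at a time. How evenly do the two new bonds share the work? The synchronicity at the transition state of the substituted carbon at unsubstituted carbon path, 0.89, is larger than that at the transition state of the substituted carbon at substituted carbon path, 0.75. And the charges? We begin at the methylene end of the ylide: the charge on C9 at the transition state of the substituted carbon at unsubstituted carbon path, -0.21 e, is more negative than that at the transition state of the substituted carbon at substituted carbon path, -0.18 e. At C7, the end with the acetyl group, the two paths show -0.17 e on C7 at the transition state of the substituted carbon at unsubstituted carbon path and -0.19 e on C7 at the transition state of the substituted carbon at substituted carbon path. On the alkene, the bare end has -0.31 e on C2 at the transition state of the substituted carbon at unsubstituted carbon path and -0.32 e on C2 at the transition state of the substituted carbon at substituted carbon path. The end with the two methyl groups has 0.01 e on C6 at the transition state of the substituted carbon at unsubstituted carbon path and 0.03 e on C6 at the transition state of the substituted carbon at substituted carbon path.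

What about the two rings as finished molecules? The reaction energy in electronic energy between the separate, relaxed molecules of the two sides at ωB97M-V/def2-TZVP//B3LYP-D3(BJ)/def2-SVP in the gas phase on the substituted carbon at substituted carbon path, -58.4 kcal/mol, is higher than that on the substituted carbon at unsubstituted carbon path, -59.7 kcal/mol. Last on the board, the two barriers again: the barrier in electronic energy above the separated molecules at B3LYP-D3(BJ)/def2-SVP in the gas phase on the substituted carbon at unsubstituted carbon path, 3.9 kcal/mol, is higher than that on the substituted carbon at substituted carbon path, 2.2 kcal/mol.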